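`CC(C)(C)[C:8]#[N+:4][N-:7]C.C[CH:9]=[CH2:3]>>CC(C)(C)[C:8]1=[N:4][N:7](C)[C@@H:9](C)[CH2:3]1`

`CC(C)(C)[C:8]#[N+:4][N-:7]C.O=[N+]([O-])[CH:9]=[CH2:3]>>CC(C)(C)[C:8]1=[N:4][N:7](C)[C@@H:9]([N+](=O)[O-])[CH2:3]1`

The two reactions shown share their class: either one, taken from left to right as drawn, is a 1,3-dipolar cycloaddition of a nitrile imine to an alkene.

The single change between the two reactions is the group on C9: a methyl group in the methyl member, a nitro group in the nitro member. The left-hand side of each holds two molecules. One is the nitrile imine, a chain of C8, N4 and N7 with a tert-butyl group on C8, a methyl group on N7, a formal positive charge on N4 and a formal negative charge on N7. The other is an alkene, with C9 double-bonded to the methylene end C3. The right-hand side of each holds one molecule, a ring of five atoms: C8, N4, N7, C9 and C3. Two bonds form in both members, C8-C3 and N7-C9, and none breaks. C3-C9 drops to a single bond, C8-N4 is drawn double where the left-hand side has it triple, and the formal charges on N4 and N7 are gone. The changed group stands directly on C9, an atom whose bonds change: on the left-hand side on an alkene carbon, on the right-hand side on the ring carbon bonded to N7 and C3.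

Reactants and products keep the structures optimised at B3LYP-D3(BJ)/def2-SVP, where their harmonic frequencies are computed as well; a difference of 1.0 kcal/mol or less is too close to call; above that, the lower reaction energy is the more negative or less positive one; neither the level nor the medium changes: each number is a reaction energy at B3LYP-D3(BJ)/def2-SVP in the gas phase; a reaction energy is, for both members, the difference between the separate, relaxed molecules of the two sides, left-hand side subtracted from right-hand side; free energy is meant at 298.15 K, with each molecule as an ideal gas at 1 atm; a product that is one molecule has less free motion than the two reactants had, and only the free energy counts that loss of entropy.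

For the reaction energy in electronic energy the calculation returns -66.6 kcal/mol for the methyl member and -70.4 kcal/mol for the nitro member; the nitro member's reaction energy is the lower of the two, by 3.8 kcal/mol.

The reaction energies in free energy are -46.4 kcal/mol (the methyl member) and -51.0 kcal/mol (the nitro member): the nitro member is lower in reaction energy by 4.6 kcal/mol.

The nitro member's reaction energy less the methyl member's equals the energy of an exchange on paper, in which the nitro member's reaction runs forwards and the methyl member's backwards.

The methyl member's reaction energy shifts by +20.2 kcal/mol between electronic energy and free energy; the nitro member's shifts by +19.4 kcal/mol; the difference was -3.8 kcal/mol and becomes -4.6 kcal/mol: a change of 0.8 kcal/mol.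

In this class, where 178 pairs of 213 reactions are counted, the median sizes are 19.4 kcal/mol for the shift of a reaction energy and 0.4 kcal/mol for the change of a difference; in eight pairs out of ten the change stays at 0.8 kcal/mol or less; ranking is possible in electronic energy for 123 pairs: in free energy the ranking comes out the same in 113, opposite in none, too close to call in 10; the pairs counted for the class include this pair.

If a pair is a new one of this class, take the difference as it stands in electronic energy and use that value in free energy: eight pairs out of ten stay within 0.8 kcal/mol; of the 123 ranked pairs the ranking survives in 113; one reaction energy alone shifts by 19.4 kcal/mol in the median, at least double the 0.4 kcal/mol of a difference; whether the harmonic treatment is right in itself, these counts do not say.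

Carried over unchanged, this pair's difference would be off by 0.8 kcal/mol, within the 0.8 kcal/mol allowed; and the nitro member keeps the lower reaction energy from electronic energy to free energy.

How often such an estimate holds was counted on some computed cases of the class; for further cases it may hold less often.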